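Take two molecules, one ring to close and two ways of closing it. One molecule is `CC(=O)[N-:9][N+:7](C)=[CH2:5]`: N7 carries a formal positive charge and a methyl group and is double-bonded to the methylene carbon C5, and next to it sits N9, with a formal negative charge and an acetyl group. The other is the terminal alkyne `FC(F)[C:3]#[CH:1]`: C1 carries the hydrogen and C3 carries the difluoromethyl group. C5 and N9 are the two ends that must bond to the alkyne carbons, and both products hold a five-membered ring.

The fork lies in which end meets which carbon. On the substituted carbon at nitrogen path, drawn as `CC(=O)[N-:9][N+:7](C)=[CH2:5].FC(F)[C:3]#[CH:1]>>CC(=O)[N:9]1[N:7](C)[CH2:5][CH:1]=[C:3]1C(F)F`, C5-C1 forms and N9-C3 forms. The difluoromethyl group ends up on the ring carbon bonded to N9, as in `CC(=O)N1C(C(F)F)=CCN1C`. On the substituted carbon at carbon path, drawn as `CC(=O)[N-:9][N+:7](C)=[CH2:5].FC(F)[C:3]#[CH:1]>>CC(=O)[N:9]1[N:7](C)[CH2:5][C:3](C(F)F)=[CH:1]1`, C5-C3 forms and N9-C1 forms. Here the difluoromethyl group stands on the ring carbon bonded to the ring methylene, as in `CC(=O)[N:9]1[CH:1]=[C:3](C(F)F)[CH2:5][N:7]1C`. In both products C5-N7 drops to a single bond, and the triple bond between C1 and C3 ends as a double bond. N7 keeps its methyl group, N9 keeps its acetyl group, C1 keeps its hydrogen, and the two nitrogens stay bonded to each other. No bond breaks outright, and each product contains every atom of both starting molecules.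

That leaves a few things open. How far apart are the reacting atoms at each transition state? How high is each barrier? Does one path stand clear of the other? And what differs between the two saddle points?

For the later comparisons, the charges are IAO charges and the bond orders are of Wiberg's kind, in the IAO basis, at B3LYP-D3(BJ)/def2-SVP. Start with C3 heading for N9. The optimised saddle point shows 2.17 Å for C5-C1 and 2.41 Å for N9-C3 at the transition state of the substituted carbon at nitrogen path. Now let C3 head for C5 instead. That structure has 2.38 Å for C5-C3 and 2.24 Å for N9-C1 at the transition state of the substituted carbon at carbon path.

Now the energy. Unless something else is named, barriers are counted from the separated molecules and given in electronic energy, in the gas phase, at ωB97M-V/def2-TZVP//B3LYP-D3(BJ)/def2-SVP. Set side by side, the barrier in electronic energy above the separated molecules at ωB97M-V/def2-TZVP//B3LYP-D3(BJ)/def2-SVP in the gas phase on the substituted carbon at carbon path, 8.8 kcal/mol, and that on the substituted carbon at nitrogen path, 8.7 kcal/mol, are about the same. Written as a gap, the barrier in electronic energy above the separated molecules at ωB97M-V/def2-TZVP//B3LYP-D3(BJ)/def2-SVP in the gas phase of the substituted carbon at nitrogen path and that of the substituted carbon at carbon path lie 0.1 kcal/mol apart, which counts as about the same. The substituted carbon at nitrogen path and the substituted carbon at carbon path lie too close to name a winner.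

What, then, can be told apart at the two saddle points? Begin with the methylene carbon, the atom that meets a different alkyne carbon on each path: The charge on C5 at the transition state of the substituted carbon at carbon path, -0.15 e, and that at the transition state of the substituted carbon at nitrogen path, -0.17 e, are about the same. Next come the nitrogen and the two alkyne carbons, where the calculation has a charge of -0.33 e on N9 at the transition state of the substituted carbon at nitrogen path, with a charge of -0.20 e on C1 and a charge of -0.07 e on C3. Across the fork, the corresponding atoms carry a charge of -0.31 e on N9 at the transition state of the substituted carbon at carbon path, with a charge of -0.15 e on C3 and a charge of -0.13 e on C1.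

Do the two new bonds keep pace when C3 heads for C5? At the transition state of the substituted carbon at carbon path, N9-C1 and C5-C3 are about equally far along. And where do the saddle points stand on the road from the starting molecules to the ring? The transition state is early in both paths.

How much energy does each ring closure release? The reaction energy in electronic energy between the separate, relaxed molecules of the two sides at ωB97M-V/def2-TZVP//B3LYP-D3(BJ)/def2-SVP in the gas phase on the substituted carbon at nitrogen path, -67.9 kcal/mol, is higher than that on the substituted carbon at carbon path, -69.9 kcal/mol. One more look at the pair of barriers, this time from the method behind the structures themselves: the barrier in electronic energy above the separated molecules at B3LYP-D3(BJ)/def2-SVP in the gas phase on the substituted carbon at carbon path, 3.8 kcal/mol, and that on the substituted carbon at nitrogen path, 3.9 kcal/mol, are about the same.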